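Look at the two molecules on the left, `[O:2]=[C:6](O)O` and `[NH2:5][NH2:8]`. What sits on the reacting atoms? C6 carries two hydroxyl groups and a double bond to O2. In the other molecule, N5 and N8 are joined to each other and each nitrogen carries two hydrogens, with H5 on N5 and H8 on N8. Now turn to the right-hand side, `O[CH:6](O)[OH:2]` and `[H]/[N:5]=[N:8]\[H]`. What has changed? C6-H8 and O2-H5 form, while N8-H8 and N5-H5 break. N8-N5 rises to a double bond, and C6-O2 drops to a single bond. At the saddle point, the reacting atoms form a ring of six atoms.

The saddle point and the minima on both sides were optimised at B3LYP-D3(BJ)/def2-SVP, and every other level you meet here is a single point on those geometries. That leaves two questions open for you. How high is the barrier at each level, and how far does the number differ from level to level? What follows is electronic energy at B3LYP-D3(BJ)/def2-SVP in the gas phase wherever nothing else is named, with each barrier counted from the separated molecules.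

Begin with the shifts. What does the dispersion term do? At B3LYP-D3(BJ)/def2-SVP, in electronic energy, the D3(BJ) dispersion term lowers the barrier, counted from the separated molecules, by 3.2 kcal/mol. And what happens when you go to ωB97M-V/def2-TZVP? Set against B3LYP-D3(BJ)/def2-SVP, ωB97M-V/def2-TZVP//B3LYP-D3(BJ)/def2-SVP raises the barrier, counted from the separated molecules, by 12.2 kcal/mol, both in electronic energy in the gas phase.

What, then, are the barriers themselves? The barrier in electronic energy above the separated molecules in the gas phase, always with the saddle point and the minima on both sides as optimised at B3LYP-D3(BJ)/def2-SVP, comes to 55.9 kcal/mol at B3LYP-D3(BJ)/def2-SVP, 59.0 kcal/mol at B3LYP/def2-SVP and 68.1 kcal/mol at ωB97M-V/def2-TZVP.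

Now compare the two sides of the step, each taken as separate molecules. How do they stand against each other? The calculation gives a reaction energy in electronic energy between the separate, relaxed molecules of the two sides at B3LYP-D3(BJ)/def2-SVP in the gas phase that comes to 38.6 kcal/mol. Next comes a reaction energy in electronic energy between the separate, relaxed molecules of the two sides at B3LYP/def2-SVP//B3LYP-D3(BJ)/def2-SVP in the gas phase that comes to 38.9 kcal/mol. The last entry is a reaction energy in electronic energy between the separate, relaxed molecules of the two sides at ωB97M-V/def2-TZVP//B3LYP-D3(BJ)/def2-SVP in the gas phase that comes to 36.6 kcal/mol.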